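`CC[C:3]#[N+:7][O-:9].O=C/[CH:5]=[CH:6]/Cl`

Five atoms make up the ring in which everything happens: C3, N7 and O9 of `CC[C:3]#[N+:7][O-:9]`, and C5 and C6 of `O=C/[CH:5]=[CH:6]/Cl`. In the first molecule an ethyl group sits on C3, C3 is drawn with a triple bond to N7, and N7 carries a formal positive charge beside the formal negative charge on O9. In the second molecule C5 bears the aldehyde group and C6 bears the chlorine, with a double bond drawn between the two carbons.

What has to happen to reach `CC[C:3]1=[N:7][O:9][C@H:6](Cl)[C@H:5]1C=O`? C3-C5 forms and O9-C6 forms, and these two new bonds close a five-membered ring. Inside the ring, C3-N7 drops to a double bond and C5-C6 drops to a single bond. The chlorine ends up on the carbon next to the ring oxygen, the aldehyde group on the carbon next to C3.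

Three things are open. Where do the atoms stand at the reactant end of the path, and at what energy? Where on the path does the transition state lie, and how high is it? And where does each of the two new bonds reach the middle of its change?

Two conventions are needed before any number. For the energies, barriers are counted from the complex of the two partners; unless something else is named they are given in electronic energy, in the gas phase, at B3LYP-D3(BJ)/def2-SVP. For the bonds, bond orders are Wiberg bond orders in the IAO basis and charges are IAO charges.

Look now at the two gaps that must close, one between the carbons and one between oxygen and carbon, near the reactant end. In the calculation, at 2% of the stretch of the path in which the bonds change the electronic energy at B3LYP-D3(BJ)/def2-SVP in the gas phase is 7.6 kcal/mol above the complex of the two partners, with C3-C5 at 2.60 Å (bond order 0.05), O9-C6 at 2.53 Å (0.07).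

How many stages lie between here and the product? According to the computed profile, the path has a single stage.

Where is the top? On this path the transition state comes at 39% of the stretch of the path in which the bonds change. As for its character, judged by how far the bond changes have come, the transition state is early.

How high is that top? The saddle point stands for a 15.7 kcal/mol barrier in electronic energy above the complex of the two partners at B3LYP-D3(BJ)/def2-SVP in the gas phase. A single-point energy on the same geometry yields a 17.5 kcal/mol barrier in electronic energy above the complex of the two partners at ωB97M-V/def2-TZVP//B3LYP-D3(BJ)/def2-SVP in the gas phase.

Beyond the top, the thing to watch is each new bond on its own. For the carbon-carbon bond, C3-C5 reaches half of its change at 51% of the stretch of the path in which the bonds change. For the oxygen-carbon bond, O9-C6 reaches half of its change at 58% of that stretch.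

What remains is the product end, where the two gaps of the ring are again the place to look. There, at 98% of the stretch of the path in which the bonds change the electronic energy at B3LYP-D3(BJ)/def2-SVP in the gas phase is 24.3 kcal/mol below the complex of the two partners, with C3-C5 at 1.57 Å (bond order 0.93), O9-C6 at 1.52 Å (0.90).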